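On seeing the structures, the forecaster thought of charge. I write the step down: `c1(Cl)c(cccc1)C(=O)NC[C@H]1C[C@@H](CNC(=O)c2ccccc2)[N:7](CCC[CH2:1][Br:2])C1>>c1cc(c(C(=O)NC[C@H]2C[C@H]([N+:7]3(C2)[CH2:1]CCC3)CNC(=O)c2ccccc2)cc1)Cl.[Br-:2]`. The change drawn is a ring closure in which an amine displaces bromide from its own chain. I read the drawing. N7 is a ring nitrogen with three carbon neighbours. C1 carries Br2 at the end of a four-carbon chain on N7. Two amide groups hang on side chains of the ring. N7-C1 forms and C1-Br2 breaks. The product has a new five-membered ring, a positive charge on its nitrogen, and bromide as a separate anion.

Now the forecaster's reasoning, step by step. The forecaster reasoned that two neutral groups would become a cation and an anion within one molecule. It argued that nothing would ease this growing separation of charge in the gas phase. The forecaster judged that the transition state would be late. The carbon-bromine bond should be strongly stretched there. The forecaster thought that an electron-rich amine nitrogen and an open primary carbon should lower the cost. It reasoned that the tether should hold the nucleophile close. Against this, a short tether should keep N7, C1 and Br2 from lying in a straight line. The forecaster reasoned that the amide N-H bonds could reach toward the departing bromine. It expected only a moderate benefit from them, since the flexible chains might be poorly placed. The forecaster reasoned that the forming bond should be short at the transition state because the tether would enforce close contact. It concluded with one value for the barrier and one length for each changing bond.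

I turn to the calculation. Both geometries and energies are those of a neural network potential named OrbMol v2. Energies are gas-phase electronic energy, measured from the minimum at the start of the path.

The height comes first. The computation returns a barrier of 23.4 kcal/mol. The blind forecast of 23.0 kcal/mol for the barrier was 0.4 kcal/mol too low. For the overall energy of the step I note a reaction energy of -7.0 kcal/mol, from the first minimum to the last, the products lying together as an ion pair. The path began from one starting conformer.

Now the geometry of the saddle point. Bond orders are Wiberg values, by GFN2-xTB. The transition state has N7-C1 with a bond order of 0.29 at the saddle, beside C1-Br2 with a bond order of 0.59. By these bond orders, the transition state lies earlier than the late one that the forecaster expected.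

I take the breaking bond next. The reactant has C1-Br2 at 1.95 Å at the path's reactant end. The saddle point has C1-Br2 measuring 2.45 Å in the transition structure. The guess of 2.55 Å for C1-Br2 turned out 0.10 Å too long.

One bond remains. The product has N7-C1 of length 1.51 Å at the path's product end. The optimised saddle point shows N7-C1 measuring 2.08 Å in the transition structure. The forecast of 2.05 Å for N7-C1 came out 0.03 Å too short. The potential aims to copy ωB97M-V/def2-TZVPD.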